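A chemist starts with the drawing: `Cc1cc(C(C)C)c[c:8]([N:7]=[N+:4]=[N-:2])[n:6]1>>Cc1cc(C(C)C)c[c:8]2[n:7][n:4][n:2][n:6]12`. On the left, a pyridine ring carries three groups. C8 holds the azide chain, with N7 attached to the ring, N4 in the middle and N2 at the free end. N6, the ring nitrogen, stands right next to C8. The carbon on the other side of N6 bears a methyl group, and an isopropyl group stands on the ring carbon opposite N6. The chain end N2 and the ring nitrogen N6 are the two atoms that meet: N6-N2 forms. On the right, C8, N7, N4, N2 and N6 make up a five-membered ring, fused to the six-membered ring of the starting material. As drawn, from left to right, this step is an azide-tetrazole ring closure.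

The structures at both ends of the path and the saddle point between them were optimised at B3LYP-D3(BJ)/def2-SVP. Every other level here is a single point on those geometries. Reading a barrier in a paper, I ask three plain things. How high is the barrier to closing N6-N2? How far does that number differ from one level to the next? And what does each level say about the energy between the two ends?

The setting, unless another is named: electronic energy, B3LYP-D3(BJ)/def2-SVP, the gas phase, with a barrier measured from the minimum at the reactant end of the path. In the calculation, closing N6-N2 costs a barrier that comes to 19.4 kcal/mol above the minimum at the reactant end of the path, in electronic energy at B3LYP-D3(BJ)/def2-SVP in the gas phase. Switch the dispersion term off and the step shows a barrier that comes to 20.2 kcal/mol above the minimum at the reactant end of the path, in electronic energy at B3LYP/def2-SVP//B3LYP-D3(BJ)/def2-SVP in the gas phase. Keep the term and change the basis set, and the step comes out with a barrier that comes to 16.7 kcal/mol above the minimum at the reactant end of the path, in electronic energy at B3LYP-D3(BJ)/6-31G(d)//B3LYP-D3(BJ)/def2-SVP in the gas phase. Another functional on that basis set brings a barrier that comes to 20.2 kcal/mol above the minimum at the reactant end of the path, in electronic energy at M06-2X/6-31G(d)//B3LYP-D3(BJ)/def2-SVP in the gas phase. Back on the basis set of the optimisation, a further functional yields a barrier that comes to 20.8 kcal/mol above the minimum at the reactant end of the path, in electronic energy at ωB97X-D/def2-SVP//B3LYP-D3(BJ)/def2-SVP in the gas phase.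

Now the energy of the ring closure as a whole. The geometry's own level puts it at a reaction energy that comes to -1.0 kcal/mol between the minima at the two ends of the path, in electronic energy at B3LYP-D3(BJ)/def2-SVP in the gas phase. With the dispersion term off, the step has a reaction energy that comes to 0.1 kcal/mol between the minima at the two ends of the path, in electronic energy at B3LYP/def2-SVP//B3LYP-D3(BJ)/def2-SVP in the gas phase. The changed basis set brings a reaction energy that comes to -4.3 kcal/mol between the minima at the two ends of the path, in electronic energy at B3LYP-D3(BJ)/6-31G(d)//B3LYP-D3(BJ)/def2-SVP in the gas phase. The next functional gives a reaction energy that comes to -7.4 kcal/mol between the minima at the two ends of the path, in electronic energy at M06-2X/6-31G(d)//B3LYP-D3(BJ)/def2-SVP in the gas phase. The final level in the series shows a reaction energy that comes to -5.1 kcal/mol between the minima at the two ends of the path, in electronic energy at ωB97X-D/def2-SVP//B3LYP-D3(BJ)/def2-SVP in the gas phase.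

That leaves the barriers set against the geometry's own level, taken in the same order. What does the dispersion term do to the number? At B3LYP-D3(BJ)/def2-SVP, in electronic energy, the D3(BJ) dispersion term moves the barrier, counted from the minimum at the reactant end of the path, by 0.8 kcal/mol: the two values count as about the same. Next comes the basis set: in electronic energy in the gas phase, the change from B3LYP-D3(BJ)/def2-SVP to B3LYP-D3(BJ)/6-31G(d)//B3LYP-D3(BJ)/def2-SVP lowers the barrier, counted from the minimum at the reactant end of the path, by 2.7 kcal/mol. Turning to the second functional on that basis set, in electronic energy in the gas phase, the change from B3LYP-D3(BJ)/def2-SVP to M06-2X/6-31G(d)//B3LYP-D3(BJ)/def2-SVP moves the barrier, counted from the minimum at the reactant end of the path, by 0.8 kcal/mol: the two values count as about the same. There remains the third functional: in electronic energy in the gas phase, the change from B3LYP-D3(BJ)/def2-SVP to ωB97X-D/def2-SVP//B3LYP-D3(BJ)/def2-SVP raises the barrier, counted from the minimum at the reactant end of the path, by 1.4 kcal/mol.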